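Trust the drawing, and nothing beyond it. The step as written is `COCc1cccc[n:5]1.C1C[CH:1]([Cl:4])C1>>COCc1cccc[n+:5]1[CH:1]1CCC1.[Cl-:4]`. On the left, N5 is the nitrogen of a six-membered ring. The ring carbon on one side of N5 carries a methoxymethyl group, and the ring carbon on the other side carries only hydrogen. That group joins the ring through its methylene carbon, and its oxygen carries a methyl group; none of those atoms bears a label. The other partner is a four-membered carbon ring. C1 is one of its ring atoms, it bears Cl4 and one hydrogen, and its two ring neighbours are methylene groups. On the right, N5 carries a positive charge and is bonded to the four-membered ring through C1, while Cl4 stands alone as chloride with a negative charge. So one bond forms, N5-C1, and one breaks, C1-Cl4. The step drawn here, read from left to right, is a Menshutkin-type alkylation of an azine at nitrogen by an alkyl halide.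

The drawing settles which atoms are involved. It gives no distance, no energy and no sequence of events, and a sceptic wants all three. What exactly is being counted? Here, energies are given in electronic energy at B3LYP-D3(BJ)/ma-def2-SVP (with p functions on hydrogen) in a conductor-like polarizable continuum model of acetonitrile, unless something else is named, and a barrier is counted from the complex of the two partners; the geometries were optimised in that medium too. Bond orders are Wiberg bond orders in the IAO basis.

Now to the atoms themselves. How far from C1 do N5 and Cl4 stand on the climb? 26% into the stretch of the path in which the bonds change, the electronic energy at B3LYP-D3(BJ)/ma-def2-SVP (with p functions on hydrogen) in a conductor-like polarizable continuum model of acetonitrile stands at 19.8 kcal/mol above the complex of the two partners; N5-C1 is 2.57 Å long (bond order 0.09), C1-Cl4 is 2.31 Å long (0.59). Where, then, does the transition state lie? The transition state lies at 44% of the stretch of the path in which the bonds change. How high is that saddle point, and does a second level give the same height? The calculation finds a 22.8 kcal/mol barrier in electronic energy above the complex of the two partners at B3LYP-D3(BJ)/ma-def2-SVP (with p functions on hydrogen) in a conductor-like polarizable continuum model of acetonitrile. Next to it stands a 30.2 kcal/mol barrier in electronic energy above the complex of the two partners at ωB97M-V/def2-TZVP//B3LYP-D3(BJ)/ma-def2-SVP (with p functions on hydrogen) in a conductor-like polarizable continuum model of acetonitrile.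

One height settles nothing about timing, so look at the two bonds at C1. Do C1-Cl4 and N5-C1 change together, or one after the other? Along the path C1-Cl4 changes before N5-C1. How wide is the gap between them? C1-Cl4 reaches half of its change at 35% of the stretch of the path in which the bonds change, and N5-C1 reaches half of its change at 63% of that stretch. And at the saddle point itself, which of the two stands in front? C1-Cl4 is further along than N5-C1 at the transition state. How much of the whole bond change is done there? The two forming and breaking bonds have made 44% of their change in bond order at the transition state, on average: by that measure (under 40% early, over 60% late) it is central; where it lies on the way, in per cent of the stretch, is another measure.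

Past the saddle point, what remains of C1-Cl4, and how much of N5-C1 is there? 73% into the stretch of the path in which the bonds change, the electronic energy at B3LYP-D3(BJ)/ma-def2-SVP (with p functions on hydrogen) in a conductor-like polarizable continuum model of acetonitrile stands at 13.8 kcal/mol above the complex of the two partners; N5-C1 is 2.00 Å long (bond order 0.59), C1-Cl4 is 2.89 Å long (0.07). At 73% of that stretch the path is not yet at its end: the energy there lies 29.8 kcal/mol above the minimum at the product end of the path. The whole step has a reaction energy of -16.0 kcal/mol in electronic energy between the minima at the two ends of the path at B3LYP-D3(BJ)/ma-def2-SVP (with p functions on hydrogen) in a conductor-like polarizable continuum model of acetonitrile. On the same geometries the more reliable ωB97M-V/def2-TZVP gives this step a reaction energy of -8.6 kcal/mol.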